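`[N:2]([CH2:1][C@@H]1CCCN(C2Cc3c(C2)cccc3)C1)([CH2:7]CN(C)C)[C:5](/[CH:3]=[CH:6]/c1ccc(cc1)O)=[O:4]`

I start with the rings. A benzene ring fused to a cyclopentane ring makes an indane. The apex carbon of its cyclopentane ring is bonded to the nitrogen of a piperidine ring. Another piperidine carbon carries the methylene C1, and C1 is bonded to N2. N2 also holds C7, which begins an ethyl arm ending in a dimethylamino group. C5 carries O4 and the alkene C3-C6, and C6 is bonded to a phenol ring with its hydroxyl para. Here is the whole molecule: `[N:2]([CH2:1][C@@H]1CCCN(C2Cc3c(C2)cccc3)C1)([CH2:7]CN(C)C)[C:5](/[CH:3]=[CH:6]/c1ccc(cc1)O)=[O:4]` The moving part is C5-N2. What happens here is a rotation around the bond from carbon to nitrogen of a tertiary amide. I want numbers for that turn. Behind both energies and geometries stands OrbMol v2 (a neural network potential).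

The forecaster, holding only the drawing and the motion, reasoned that N2 fed its lone pair into the carbonyl with O4, and that the turn had to break this overlap and leave N2 pyramidal at the saddle. It took a simple dialkyl amide as its yardstick and then looked for what lowered the cost. The alkene C3-C6 conjugated with the carbonyl, and the para hydroxyl pushed electron density through the ring into it, so the carbonyl asked less of nitrogen. It also judged that the chains on N2 crowded the vinyl hydrogen on C3 in the flat form, and that the twist relieved this. It allowed the folding dimethylamino arm only small shifts. It placed the end a little above the start, as C1 with its branched piperidine substituent moved from the roomier oxygen side to face the vinyl group, and it took C5-N2 at the saddle to stretch almost to a single-bond value.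

What does the turn cost? The zero is the starting minimum, with gas-phase electronic energy. I find an 11.5 kcal/mol barrier. The barrier comes from one initial conformer. The guess of 14.5 kcal/mol for the barrier proved 3.0 kcal/mol too high. Now the ends. Counted from the start, the final form is 4.4 kcal/mol higher. I also read a barrier of 7.1 kcal/mol for the way back. The guess for end minus start, 0.5 kcal/mol, lay 3.9 kcal/mol too low. I keep the origin of these numbers in mind. The potential stands in for ωB97M-V/def2-TZVPD.

How far does the axis stretch? C5-N2 is 1.37 Å in the starting form, 1.44 Å at the top of the barrier and 1.36 Å in the final form. For the axis at the saddle point the forecast stood at 1.45 Å, 0.01 Å too long. What does the nitrogen do on the way up? The total of the bond angles around N2 is 358° in the starting form, about 340° at the top of the barrier and 358° in the final form. Which group guards O4? The side of O4 is held by C1 in the starting form and by C7 in the final form. At the top of the barrier C1 and C7 straddle the carbonyl plane and lean toward O4. I follow the torsions. In the starting form the torsion O4-C5-N2-C7 is about 155°, at the top of the barrier 62°, in the final form about 10°. In the starting form the torsion O4-C5-N2-C1 is about -10°, at the top of the barrier -68°, in the final form about 175°. What else moves? A turn about N2-C1 comes with the motion. A turn about C5-C3 comes with the motion. I stay with that last turn. At the top of the barrier C5-C3 stands at 1.47 Å; it is 1.49 Å in the starting form and 1.49 Å in the final form. In the starting form the twist about C5-C3 (zero when flat) is about 50°, at the top of the barrier about 0°, in the final form about 60°. I note a last caveat. Just one of the two paths over the top was followed.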